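What can be read off before any energy is known? The step as drawn is `c1ccc(/[CH:1]=[CH:4]/[CH:2]=[CH:8]/COC[CH:5]=[CH2:6])nc1>>c1ccc([C@@H:1]2[CH2:6][C@H:5]3COC[C@@H:8]3[CH:2]=[CH:4]2)nc1`. In the reactant, `[CH2:6]=[CH:5]COC/[CH:8]=[CH:2]/[CH:4]=[CH:1]/c1ccccn1`, a pyridine ring sits on C1, bonded through the carbon next to its nitrogen. C1 is one end of a chain of four carbons, C1, C4, C2 and C8, drawn with double bonds at C1-C4 and C2-C8. C8 carries a methylene group, then an ether oxygen, then a second methylene group, and that group is bonded to C5. C5 is joined by a double bond to C6, a bare methylene end.

Which bonds have to change? C8-C5 forms and C1-C6 forms. C2-C4 rises to a double bond, while C1-C4, C2-C8 and C5-C6 each drop to a single bond. The product, `[CH:4]1=[CH:2][C@H:8]2COC[C@@H:5]2[CH2:6][C@H:1]1c1ccccn1`, has a six-membered ring of carbons, with the pyridine ring on C1, and a five-membered ring holding the oxygen shares C5 and C8 with it. The step drawn here, read from left to right, is an intramolecular Diels-Alder reaction.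

The saddle point and the minima on both sides were optimised at B3LYP-D3(BJ)/def2-SVP, and the ring fusion at that saddle point is trans. The levels B3LYP-D3(BJ)/def2-TZVP and M06-2X/def2-TZVP are single points on those geometries. How much does the barrier of this one step depend on the level named beside it? A careful reader needs the convention settled before any number. Unless something else is named, an energy here is an electronic energy at B3LYP-D3(BJ)/def2-SVP in the gas phase, and a barrier is counted from the reactant at its lowest located minimum.

What does B3LYP-D3(BJ)/def2-TZVP do to the barrier? Set against B3LYP-D3(BJ)/def2-SVP, B3LYP-D3(BJ)/def2-TZVP//B3LYP-D3(BJ)/def2-SVP raises the barrier, counted from the reactant at its lowest located minimum, by 1.3 kcal/mol, both in electronic energy in the gas phase. And what does M06-2X/def2-TZVP do? Set against B3LYP-D3(BJ)/def2-SVP, M06-2X/def2-TZVP//B3LYP-D3(BJ)/def2-SVP raises the barrier, counted from the reactant at its lowest located minimum, by 3.7 kcal/mol, both in electronic energy in the gas phase.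

What heights do these shifts leave? On the geometries optimised at B3LYP-D3(BJ)/def2-SVP, the saddle point's and those of the minima on both sides, the barrier in electronic energy above the reactant at its lowest located minimum in the gas phase comes to 22.9 kcal/mol at B3LYP-D3(BJ)/def2-SVP, 24.3 kcal/mol at B3LYP-D3(BJ)/def2-TZVP and 26.6 kcal/mol at M06-2X/def2-TZVP.

What separates the two ends of the step? The calculation has a -26.5 kcal/mol reaction energy in electronic energy between the separate, relaxed molecules of the two sides at B3LYP-D3(BJ)/def2-SVP in the gas phase. For the same pair of molecules there is a -22.0 kcal/mol reaction energy in electronic energy between the separate, relaxed molecules of the two sides at B3LYP-D3(BJ)/def2-TZVP//B3LYP-D3(BJ)/def2-SVP in the gas phase. The third level yields a -28.4 kcal/mol reaction energy in electronic energy between the separate, relaxed molecules of the two sides at M06-2X/def2-TZVP//B3LYP-D3(BJ)/def2-SVP in the gas phase.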